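Let us start with what the board shows. We have two five-membered ring ketones, `CCC[C:6]1=[C:9](C)[CH2:5][C:2](=[O:7])[CH2:4]1` and `CCOC(=O)[C:6]1=[C:9](C)[CH2:5][C:2](=[O:7])[CH2:4]1`. In both, the carbonyl carbon C2 carries O7 and sits between the methylene carbons C4 and C5. Across the ring, C6 and C9 share the double bond. C9 bears a methyl group, and C6 bears the one group that varies: propyl in one member, ethoxycarbonyl in the other. C4 is bonded to C6, and C5 is bonded to C9. In the reaction C4-C2 and C5-C2 break and carbon monoxide leaves. C5-C9 rises to a double bond, C6-C4 rises to a double bond, C2-O7 rises to a triple bond, and C9-C6 drops to a single bond. So the varied group stands on C6, an atom whose bonds change, right next to C4.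

From the structures one would expect the ester group to matter at C4. The forecaster reasoned that C4 would take on double-bond character as C4-C2 stretched, and that the ester would spread that growing density over the partly formed diene. It reasoned that a propyl chain would offer only weak help. The forecaster argued that the effect should be damped at an internal position of the diene, and it thought the ester's conjugation in the starting ring would damp it too. The forecaster concluded that the ethoxycarbonyl member would have the lower barrier, and it guessed a figure for the gap.

Unless something else is named, an energy here is an electronic energy at ωB97M-V/def2-TZVP on geometries from B3LYP-D3(BJ)/def2-SVP in the gas phase, and a barrier is counted from the reactant at its lowest located minimum. On the direction of the effect, the blind forecast that the ethoxycarbonyl member would have the lower barrier holds: the barrier in electronic energy above the reactant at its lowest located minimum at ωB97M-V/def2-TZVP//B3LYP-D3(BJ)/def2-SVP in the gas phase for the propyl member, 58.8 kcal/mol, is higher than that for the ethoxycarbonyl member, 57.7 kcal/mol. The blind forecast of 1.5 kcal/mol for the gap by which the ethoxycarbonyl member would lie below the other, both barriers taken in electronic energy above the reactant at its lowest located minimum at ωB97M-V/def2-TZVP//B3LYP-D3(BJ)/def2-SVP in the gas phase, came out 0.4 kcal/mol too large, which counts as a hit. In the calculation, the barrier in electronic energy above the reactant at its lowest located minimum at ωB97M-V/def2-TZVP//B3LYP-D3(BJ)/def2-SVP in the gas phase of the propyl member lies 1.1 kcal/mol above that of the ethoxycarbonyl member.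

Now we look at the two saddle points, one bond at a time. The group stands on C6, and C6 is bonded to C4. The bond to ask about next is C4-C2. C4-C2 at the transition state of the propyl member, 2.11 Å, is longer than that bond at the transition state of the ethoxycarbonyl member, 2.04 Å. The other bond to ask about is C5-C2. C5-C2 at the transition state of the propyl member, 2.12 Å, is shorter than that bond at the transition state of the ethoxycarbonyl member, 2.25 Å. Setting the two bonds of the propyl member side by side, C5-C2 at the transition state of the propyl member, 2.12 Å, and C4-C2, 2.11 Å, are about the same. Turning to the other member, C5-C2 at the transition state of the ethoxycarbonyl member, 2.25 Å, is longer than C4-C2, 2.04 Å.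

We turn to the bond orders, where bond orders are Wiberg bond orders in the IAO basis, at B3LYP-D3(BJ)/def2-SVP. What share of its change has C4-C2 made in each member? The share of its change in bond order that C4-C2 has made at the transition state of the ethoxycarbonyl member, 54%, and that at the transition state of the propyl member, 58%, are about the same. The same question goes to C5-C2. The share of its change in bond order that C5-C2 has made at the transition state of the ethoxycarbonyl member, 66%, is larger than that at the transition state of the propyl member, 58%. For the propyl member alone, at the transition state of the propyl member, C5-C2 and C4-C2 are about equally far along. Where does each saddle point stand on the path? The transition state of the propyl member is central, and the transition state of the ethoxycarbonyl member is late.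

Where does each reaction end? The reaction energy in electronic energy between the separate, relaxed molecules of the two sides at ωB97M-V/def2-TZVP//B3LYP-D3(BJ)/def2-SVP in the gas phase for the propyl member, 27.0 kcal/mol, is lower than that for the ethoxycarbonyl member, 30.4 kcal/mol. Returning to the two barriers, the barrier in electronic energy above the reactant at its lowest located minimum at B3LYP-D3(BJ)/def2-SVP in the gas phase for the ethoxycarbonyl member, 56.0 kcal/mol, and that for the propyl member, 56.7 kcal/mol, are about the same. Does the barrier go along with the C4-C2 distance at the transition state?

In this pair the lower barrier in electronic energy above the reactant at its lowest located minimum at ωB97M-V/def2-TZVP//B3LYP-D3(BJ)/def2-SVP in the gas phase goes with the shorter C4-C2 distance at the transition state.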